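A: In `c1([nH]nc2c(C#N)c([nH:9][c:1](=[S:7])n12)-c1ccc(F)cc1)=O.[OH2:2]>>c1(F)ccc(-c2c(C#N)c3n[nH]c(=O)n3[c:1]([SH:7])[n:9]2)cc1.[OH2:2]`, N9 bears H9 and is bonded to C1, which bears S7 by a double bond. The other ring neighbour of N9 carries the fluorophenyl group, the cyano group stands on the carbon beside that one, and C1 is also bonded to a ring nitrogen next to a carbonyl group. The water brings H2 on O2.

B: What has to change?

A: S7-H2 and H9-O2 form, while N9-H9 and H2-O2 break. The step is a proton shift from a nitrogen to the sulfur of the thiocarbonyl group beside it, with water carrying the proton.

B: Which atoms does the water link, as drawn?

A: O2 takes H9 from N9 and gives H2 to S7. N9 and S7 both stand on C1.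

B: Then the water gives one hydrogen and takes another. How long are those bonds at the saddle point?

A: The saddle point shows S7-H2 measuring 1.67 Å and H9-O2 at 1.10 Å and N9-H9 at 1.44 Å and H2-O2 at 1.19 Å at the saddle point.

B: And the breaking bonds in the reactant?

A: They show an N9-H9 separation of 1.02 Å at the reactant end and an H2-O2 distance of 0.97 Å at the reactant end.

B: And the forming bonds in the product?

A: There the calculation gives S7-H2 of length 1.35 Å at the path's product end and an H9-O2 distance of 0.97 Å in the path's last minimum.

B: Which bonds have changed furthest at the saddle point?

A: For that question, the Wiberg bond orders were computed with GFN2-xTB. Around H9 stand N9-H9 with a bond order of 0.26 in the transition state and H9-O2 with a bond order of 0.60. Around H2 stand S7-H2 with a bond order of 0.38 and H2-O2 with a bond order of 0.51.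

B: What of N9-C1 and C1-S7, the bonds that join the two sites?

A: The same structure has N9-C1 with a bond order of 1.37 and C1-S7 with a bond order of 1.34.

B: What is the barrier?

A: From here on, the zero is the complex of both partners, in gas-phase electronic energy. The neural network potential OrbMol v2 yielded both geometries and energies. The potential approximates ωB97M-V/def2-TZVPD. A small network taught on like steps at the potential's target DFT level corrected each electronic energy. The computation finds a barrier of 18.9 kcal/mol. Only one starting arrangement and conformer of the partners was followed.

B: And where does the step end?

A: The computed step has a reaction energy that comes to 7.6 kcal/mol, between the two end minima, where the products lie together as one complex. Zero-point energy is left out of the electronic energies, while a hydrogen moves in this step.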